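`Brc1ccc([C:5]#[CH:1])cc1.C1CO[BH:3]O1`

The bonds to make and break, C1-B3, C5-H3 and B3-H3, all sit in this drawing: `Brc1ccc([C:5]#[CH:1])cc1.C1CO[BH:3]O1>>Brc1ccc(/[CH:5]=[CH:1]/[B:3]2OCCO2)cc1`. As drawn, from left to right, this step is a hydroboration of an alkyne by a free monomeric borane, boron and hydrogen adding to one side over four centres. On the left stands an aryl alkyne: a benzene ring with a bromine on one carbon and, para to it, an ethynyl group. Its triple bond is C1-C5, with C5 joined to the ring and C1 at the open end, carrying a hydrogen of its own. The partner is a cyclic borane. Its five-membered ring is built from a boron, two oxygens and two methylene carbons. The boron of that ring is B3, bonded to both oxygens, and its third bond goes to H3. On the right stands a single molecule, an aryl alkene with a boronic ester on it. C1-B3 is a new bond and C5-H3 is a new bond, while B3-H3 is lost: H3 passes from B3 to C5. C1 carries B3 and its own hydrogen, and C5 carries the aryl ring and the former H3. Between them, C1-C5 is drawn as a double bond, with the aryl ring and B3 trans across it. B3 has the two ring oxygens and C1 as its three neighbours.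
Each reaction energy is taken between the separate, relaxed molecules of the two sides; both levels are run on one set of geometries, from B3LYP-D3(BJ)/def2-SVP; all energies are electronic energies in the gas phase. The reaction energy of this step is -50.1 kcal/mol at B3LYP/def2-SVP, -54.3 kcal/mol at B3LYP-D3(BJ)/def2-SVP: the reaction energy shifts by -4.2 kcal/mol. In this class, with 155 steps counted, shifts run from -7.7 kcal/mol to -4.1 kcal/mol in eight cases of ten, with a median of -5.3 kcal/mol; this step, one of those counted, lies inside that span. On a further step of the class, the reaction energy at B3LYP-D3(BJ)/def2-SVP is estimated as the one at B3LYP/def2-SVP less 5.3 kcal/mol, usually to within 2.4 kcal/mol, as far as that span reaches from the median; such a margin covers the move from one level to the other and says nothing of the error left at the second. For this step the rule yields -50.1 kcal/mol less 5.3 kcal/mol, that is -55.4 kcal/mol; the value computed at B3LYP-D3(BJ)/def2-SVP is -54.3 kcal/mol, 1.1 kcal/mol away, inside the margin; without the median shift the two values lie 4.2 kcal/mol apart.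

How often such an estimate holds was counted on some computed cases of the class; for further cases it may hold less often.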